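`[CH2:1]=[N+:4]=[N-:3].COC(=O)[C:2]#[N:8]`

How do these two molecules turn into one ring, and how hard is that step?

Begin with the ring in which the bonds change: five atoms, running C1, N4, N3, N8, C2 and back to C1. Here is the step in full: `[CH2:1]=[N+:4]=[N-:3].COC(=O)[C:2]#[N:8]>>COC(=O)[C:2]1=[N:8][N:3]=[N:4][CH2:1]1`. The step drawn here, read from left to right, is a 1,3-dipolar cycloaddition of a diazo compound to a nitrile. Partner A is `[CH2:1]=[N+:4]=[N-:3]`, which bears C1, N3 and N4, and partner B is `COC(=O)[C:2]#[N:8]`, which bears C2 and N8.

Now read the drawing slowly. Three sides of the ring are in place when the partners meet, and two are missing. Two bonds have to form: C1-C2 and N3-N8. No bond breaks in the drawing, yet the bonds in place change as well: C1-N4 drops to a single bond, and C2-N8 is drawn triple on the left and double on the right. As for the groups, C1 is a methylene end with two hydrogens, and C2 carries the ester group. N3 and N8 carry no substituent at all. In the drawing of partner A, N4 bears the formal positive charge and N3 the formal negative one.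

That leaves several questions open. The two ends of partner A reach for two different atoms of partner B: do the two new bonds advance in step, or does one come further? Does the path pause at an intermediate? Which partner gives up electrons? What does it cost to bend each partner, and how high is the barrier?

Take the geometry. The transition state has 2.00 Å for C1-C2 and 2.46 Å for N3-N8 at the transition state. The same two bonds finish with C1-C2 at 1.49 Å at the product end of the path and N3-N8 at 1.46 Å.

To measure progress we need a yardstick: the charges are IAO charges and the bond orders are of Wiberg's kind, in the IAO basis, at B3LYP-D3(BJ)/def2-SVP. C1-C2 has made 42% of its change in bond order at the transition state, and N3-N8 has made 21% of its change in bond order. Along the path N3-N8 lags behind C1-C2. On average the two forming bonds stand at 31% of their change in bond order at the transition state, and the transition state is early. The path runs in one stage. The bonds already in place show a bond order of 1.22 for C1-N4 at the transition state, a bond order of 2.48 for C2-N8 and a bond order of 2.41 for N4-N3.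

Next, follow the electrons between the partners. Partner A has given up 0.24 e of charge at the transition state, and partner B has taken up 0.24 e of charge at the transition state. Atom by atom, the path runs from -0.44 e on C1 at the reactant end of the path to -0.29 e on C1 at the transition state. On the other side of the ring, it runs from -0.17 e on N8 at the reactant end of the path to -0.27 e on N8 at the transition state.

Now the height of the step. What follows is free energy (low modes after Grimme, 1 atm) at ωB97M-V/def2-TZVP on geometries from B3LYP-D3(BJ)/def2-SVP in the gas phase wherever nothing else is named, with each barrier counted from the complex of the two partners. The calculation gives a 20.7 kcal/mol barrier in free energy (low modes after Grimme, 1 atm) above the complex of the two partners at ωB97M-V/def2-TZVP//B3LYP-D3(BJ)/def2-SVP in the gas phase.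

What does bending each partner into shape cost? The electronic distortion energy of partner A at B3LYP-D3(BJ)/def2-SVP in the gas phase, 16.6 kcal/mol, is larger than that of partner B, 12.3 kcal/mol. The 16.6 kcal/mol of electronic energy to distort partner A, the 12.3 kcal/mol of electronic energy to distort partner B and the electronic interaction energy of -17.6 kcal/mol between them add up to the barrier of 11.3 kcal/mol in electronic energy above the separated molecules at B3LYP-D3(BJ)/def2-SVP in the gas phase.

Where does the step end? The path arrives at a reaction energy of -10.5 kcal/mol in free energy (low modes after Grimme, 1 atm) between the minima at the two ends of the path at ωB97M-V/def2-TZVP//B3LYP-D3(BJ)/def2-SVP in the gas phase.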